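The ring in which the bonds change can be read from the reaction as drawn: `C[C:3](C#N)=[N+:2]=[N-:9].C[C:4](C)=[N:1]C1CC1>>C[C@:3]1(C#N)[N:2]=[N:9][N:1](C2CC2)[C:4]1(C)C`. Five atoms make it up: C3, N2, N9, N1 and C4. The step drawn here, read from left to right, is a 1,3-dipolar cycloaddition of a diazo compound to an imine. Partner A is `C[C:3](C#N)=[N+:2]=[N-:9]`, which bears N2, C3 and N9, and partner B is `C[C:4](C)=[N:1]C1CC1`, which bears N1 and C4.

In partner A the chain C3, N2, N9 is drawn with two adjacent double bonds, a formal plus charge on N2 and a formal minus charge on N9. Partner B has one carbon-nitrogen double bond, C4-N1. In the product both formal charges are gone. Two new bonds close the ring, C3-C4 and N9-N1. C3-N2 drops to a single bond, and C4-N1 drops to a single bond. The N2-N9 bond is drawn double on both sides of the arrow. C3 carries a methyl group and a cyano group, C4 carries two methyl groups, and N1 carries a cyclopropyl group. Neither C3 nor C4 bears a hydrogen.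

Several questions are open. How far apart do the reacting ends stand at the transition state, and how much bonding exists between them? Does the path pause at an intermediate? Which frontier orbitals of the two partners lie closer in energy? What does it cost to bend each partner into shape?

The optimised structure has 2.17 Å for C3-C4 and 2.05 Å for N9-N1 at the transition state. The finished ring has C3-C4 at 1.57 Å at the product end of the path and N9-N1 at 1.34 Å. How far have the bonds changed? Here, by bond order is meant the Wiberg bond order in the IAO basis, by charge the IAO charge, at B3LYP-D3(BJ)/def2-SVP. The bond order of C3-C4 at the transition state, 0.39, and that of N9-N1, 0.39, are about the same. On average the two forming bonds stand at 37% of their change in bond order at the transition state, and the transition state is early. The other three bonds of the ring show a C3-N2 bond order of 1.06 at the transition state, a C4-N1 bond order of 1.43 and an N2-N9 bond order of 2.31. As for an intermediate, the path has a single stage. Between the forming bonds there is a synchronicity of 0.86 at the transition state.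

Now the orbitals. The gap from the HOMO of partner B to the LUMO of partner A at B3LYP-D3(BJ)/def2-SVP, 4.2 eV, is smaller than the gap from the HOMO of partner A to the LUMO of partner B at B3LYP-D3(BJ)/def2-SVP, 6.8 eV.

How high is the climb? For the energies, here the level is ωB97M-V/def2-TZVP//B3LYP-D3(BJ)/def2-SVP in the gas phase, energies are told in electronic energy and a barrier is measured from the separated molecules, save where something else is named. The calculation gives this step a 22.9 kcal/mol barrier at ωB97M-V/def2-TZVP//B3LYP-D3(BJ)/def2-SVP in the gas phase, in electronic energy, above the separated molecules.

Next comes the price of reshaping each partner. The electronic distortion energy of partner B at B3LYP-D3(BJ)/def2-SVP in the gas phase, 13.6 kcal/mol, is smaller than that of partner A, 28.9 kcal/mol. The 28.9 kcal/mol of electronic energy to distort partner A, the 13.6 kcal/mol of electronic energy to distort partner B and the electronic interaction energy of -22.3 kcal/mol between them add up to the barrier of 20.2 kcal/mol in electronic energy above the separated molecules at B3LYP-D3(BJ)/def2-SVP in the gas phase.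

Where does the step end? The cycloaddition closes with a -25.1 kcal/mol reaction energy at ωB97M-V/def2-TZVP//B3LYP-D3(BJ)/def2-SVP in the gas phase, in electronic energy, between the separate, relaxed molecules of the two sides.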